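`CN(C)[C@H]1[C@H](C=O)[C@@:7]2(C)[N:6]=[N:4][C@@H:2]1[N:1]=[N:5]2`

As drawn, C7 carries a methyl group and C2 a hydrogen; the ring carbon bonded to C7 bears a formyl group, and the ring carbon bonded to C2 bears a dimethylamino group, in the reaction `CN(C)[C@H]1[C@H](C=O)[C@@:7]2(C)[N:6]=[N:4][C@@H:2]1[N:1]=[N:5]2>>CN(C)[C@H]1[C@H](C=O)[C:7](C)=[N:6][N:4]=[CH:2]1.[N:1]#[N:5]`. The step drawn here, read from left to right, is a retro-Diels-Alder loss of dinitrogen from the bicyclic adduct of an azine and an alkene. The left side is one molecule, `CN(C)[C@@H]1[C@H:2]2[N:1]=[N:5][C@:7](C)([N:6]=[N:4]2)[C@H]1C=O`, with C7 and C2 as its bridgeheads. Three bridges of two atoms each join them: N6 and N4, doubly bonded to each other; N1 and N5, also doubly bonded to each other; and the two carbons that bear the formyl and dimethylamino groups. The right side is two molecules. One is `C[C:7]1=[N:6][N:4]=[CH:2][C@@H](N(C)C)[C@@H]1C=O`, a monocyclic compound whose six-membered ring holds four carbons and two adjacent nitrogens. The other is dinitrogen, `[N:1]#[N:5]`. The nitrogens N1 and N5 make up that dinitrogen, and N6 and N4 are the two ring nitrogens. C7-N5 breaks and N1-C2 breaks; no pair of atoms is newly bonded on the product side. C7-N6 rises to a double bond, and C2-N4 rises to a double bond. N4-N6 drops to a single bond. N5-N1 rises to a triple bond. The energies are electronic, in the gas phase; the geometries come from B3LYP-D3(BJ)/def2-SVP and stay the same at both levels; each reaction energy is taken between the separate, relaxed molecules of the two sides. This step's reaction energy is -31.4 kcal/mol at B3LYP-D3(BJ)/def2-SVP and -35.3 kcal/mol at ωB97M-V/def2-TZVP: the reaction energy shifts by -3.9 kcal/mol. Among the 538 steps counted for this class, the shift has a median of -3.1 kcal/mol, eight of ten from -3.6 kcal/mol to -2.4 kcal/mol; this step is among those counted and lies under that span. As to a further step of the class, take 3.1 kcal/mol off the value at B3LYP-D3(BJ)/def2-SVP, and the result estimates its reaction energy at ωB97M-V/def2-TZVP, allowing 0.7 kcal/mol (how far the span above reaches from its median); such a margin covers the move from one level to the other and says nothing of the error left at the second. For this step the rule yields -31.4 kcal/mol less 3.1 kcal/mol, that is -34.5 kcal/mol, where ωB97M-V/def2-TZVP gives -35.3 kcal/mol, 0.8 kcal/mol away, outside the margin.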